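Trust only the drawing, to begin with: `C[C:3](C)=[O+:9][O-:6].CCC(=O)C1([SH:5])CC1>>CCC(=O)C1([S:5][C:3](C)(C)[O:9][OH:6])CC1`. On the left, C3 carries two methyl groups and is double-bonded to O9, and O9, with its positive formal charge, is bonded to O6, which bears a negative formal charge. In the other partner, a three-membered carbon ring has one ring carbon that carries two groups: a thiol group and a carbonyl group bearing an ethyl group. The thiol group is S5 with H5 on it. The drawing marks no change on the carbonyl group or on the ring. On the right, S5 is bonded to C3, C3 keeps both methyl groups, O9 links C3 to O6, and the former H5 sits on O6. Read from the two sides, C3-S5 forms, O6-H5 forms, S5-H5 breaks, and C3-O9 drops to a single bond.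

The step drawn here, read from left to right, is an addition of the S-H bond of a single thiol molecule across a carbonyl oxide, computed in the gas phase.

Every number needs its terms. Here, unless something else is named, barriers are counted from the complex of the two partners and given in electronic energy, in the gas phase, at B3LYP-D3(BJ)/def2-SVP. Likewise, by bond order is meant the Wiberg bond order in the IAO basis, by charge the IAO charge.

Take H5, which changes partners, and C3, the carbon that S5 must reach. How far does H5 stand from S5 and from O6 near the start of the stretch, and how far is S5 from C3? At 2% of the stretch of the path in which the bonds change, the electronic energy at B3LYP-D3(BJ)/def2-SVP in the gas phase is 4.5 kcal/mol above the complex of the two partners, with C3-S5 at 2.90 Å (bond order 0.09), O6-H5 at 1.70 Å (0.14), S5-H5 at 1.40 Å (0.83).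

Where does the transition state lie? The transition state comes at 19% of the stretch of the path in which the bonds change. How high is it? The climb comes out as a barrier of 5.6 kcal/mol in electronic energy above the complex of the two partners at B3LYP-D3(BJ)/def2-SVP in the gas phase. Beside it stands a barrier of 7.9 kcal/mol in electronic energy above the complex of the two partners at ωB97M-V/def2-TZVP//B3LYP-D3(BJ)/def2-SVP in the gas phase.

How far have the three bonds got at that saddle point? At the transition state the three forming and breaking bonds stand, on average, at 24% of their change in bond order; under 40% counts as early and over 60% as late, so it is early; the per cent of the stretch measures something else, the place on the way. Does either bond to H5 stand further along there? O6-H5 and S5-H5 are about equally far along at the transition state. Do O6-H5 and S5-H5 change one after the other, or together? Along the path O6-H5 and S5-H5 change together. By what point has C3-S5 made half of its change? C3-S5 has made half of its change by 34% of the stretch of the path in which the bonds change. The path has a single stage.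

And where do C3-S5, O6-H5 and S5-H5 stand at the next point to inspect? At 75% of the stretch of the path in which the bonds change, the electronic energy at B3LYP-D3(BJ)/def2-SVP in the gas phase is 13.5 kcal/mol below the complex of the two partners, with C3-S5 at 2.21 Å (bond order 0.75), O6-H5 at 1.00 Å (0.75), S5-H5 at 2.11 Å (0.14). The point at 75% of that stretch is not the path's end: its energy stands 11.8 kcal/mol above the minimum at the product end of the path. For this step the calculation gives a reaction energy of -25.3 kcal/mol in electronic energy between the minima at the two ends of the path at B3LYP-D3(BJ)/def2-SVP in the gas phase.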